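`C[C@H:6](N)[C@@H:8](N)[C:5](=O)[C:9](=O)O`

Two bonds have to be made, C8-C9 and C6-C5, and two have to be given up: C8-C6 breaks and C9-C5 breaks. The whole change, written with its labels, is `C[C@H:6](N)[C@@H:8](N)[C:5](=O)[C:9](=O)O>>C[CH:6](N)[C:5](=O)[CH:8](N)[C:9](=O)O`.

What does that do to the chain? In the reactant `C[C@H:6](N)[C@@H:8](N)[C:5](=O)[C:9](=O)O` the ketone carbon C5 stands between the amine-bearing C8 and the acid carbon C9, and C8 carries the other amine-bearing carbon, C6, with its methyl group. In the product `C[CH:6](N)[C:5](=O)[CH:8](N)[C:9](=O)O` the ketone carbon C5 stands between C6 and C8, and the acid carbon C9 hangs on C8. C8 and C5 stay joined throughout, and each hands its outer neighbour to the other.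

What shape do the reacting atoms take while this happens? At the saddle point C6, C8, C5 and C9 form a ring of four atoms. The saddle point and the minima on both sides of it were optimised at B3LYP-D3(BJ)/def2-SVP, in the gas phase.

How high does this saddle point stand above the reactant, and how does the number read when other levels are applied to the same structures? A convention is needed before any energy is named: unless something else is named, an energy here is an electronic energy at B3LYP-D3(BJ)/def2-SVP in the gas phase, and a barrier is counted from the minimum at the reactant end of the path.

For the height itself, keeping the structures of the saddle point and of the minima on both sides as B3LYP-D3(BJ)/def2-SVP gave them, the barrier in electronic energy above the minimum at the reactant end of the path in the gas phase is 49.2 kcal/mol at B3LYP-D3(BJ)/def2-SVP, 49.5 kcal/mol at B3LYP/def2-SVP, 48.6 kcal/mol at M06-2X/def2-TZVP and 49.5 kcal/mol at ωB97M-V/def2-TZVP.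

Where does the product end stand against the reactant end? At the level of the geometries the calculation finds a -6.5 kcal/mol reaction energy in electronic energy between the minima at the two ends of the path at B3LYP-D3(BJ)/def2-SVP in the gas phase. With the dispersion term left out there is a -7.1 kcal/mol reaction energy in electronic energy between the minima at the two ends of the path at B3LYP/def2-SVP//B3LYP-D3(BJ)/def2-SVP in the gas phase. The next level in the series yields a -6.8 kcal/mol reaction energy in electronic energy between the minima at the two ends of the path at M06-2X/def2-TZVP//B3LYP-D3(BJ)/def2-SVP in the gas phase. The remaining one comes to a -6.9 kcal/mol reaction energy in electronic energy between the minima at the two ends of the path at ωB97M-V/def2-TZVP//B3LYP-D3(BJ)/def2-SVP in the gas phase.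

What does the dispersion term contribute to the barrier? Here at B3LYP-D3(BJ)/def2-SVP, in electronic energy, the D3(BJ) dispersion term moves the barrier, counted from the minimum at the reactant end of the path, by 0.3 kcal/mol, which counts as about the same.

How does each of the two levels with the other basis set stand against the level of the geometries? For the one, in electronic energy in the gas phase, the change from B3LYP-D3(BJ)/def2-SVP to M06-2X/def2-TZVP//B3LYP-D3(BJ)/def2-SVP moves the barrier, counted from the minimum at the reactant end of the path, by 0.6 kcal/mol, which counts as about the same.

For the other, in electronic energy in the gas phase, the change from B3LYP-D3(BJ)/def2-SVP to ωB97M-V/def2-TZVP//B3LYP-D3(BJ)/def2-SVP moves the barrier, counted from the minimum at the reactant end of the path, by 0.3 kcal/mol, which counts as about the same.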